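`C[C@@:4]1(c2ccc(F)cc2)[CH2:8][C:3](=O)[O:7]1>>C[C:4](c1ccc(F)cc1)=[CH2:8].O=[C:3]=[O:7]`

`CCC[C@@:4]1(C)[CH2:8][C:3](=O)[O:7]1>>CCC[C:4](C)=[CH2:8].O=[C:3]=[O:7]`

The two reactions drawn here belong to one class: read from left to right, each is a loss of carbon dioxide from a beta-lactone ([2+2] cycloreversion to an alkene).

Both reactions start from the same core: a four-membered lactone ring with a methyl group on one of its carbons. Going round the ring, C3 is the carbonyl carbon, O7 is the ring oxygen joined to it, C4 is the ring carbon with the methyl group and no hydrogen, and C8 is the ring methylene between C4 and C3. The drawings show the ring coming apart at two places, the same two in both reactions: the C8-C3 bond breaks and the C4-O7 bond breaks. C8-C4 rises to a double bond, and O7-C3 rises to a double bond. The one group that is changed sits directly on C4, an atom of the breaking C4-O7 bond. In the 4-fluorophenyl member it is a benzene ring bonded to C4, with fluorine on the ring carbon opposite that link. In the propyl member it is a straight chain of three carbons bonded to C4 through its end carbon. Each reaction gives two products. One is carbon dioxide, built from C3, O7 and the carbonyl oxygen. The other is an alkene with a methylene end at C8, and C4, at the other end of the double bond, carries the methyl group and the changed group.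

Which barrier is the lower is said only for gaps over 1.0 kcal/mol; the zero of both barriers is the reactant at its lowest located minimum; the kind of energy and the medium stay the same throughout: electronic energy, in the gas phase; the energies at both levels rest on the geometries optimised at B3LYP-D3(BJ)/def2-SVP.

For the 4-fluorophenyl member the barrier at B3LYP/def2-SVP is 31.1 kcal/mol, for the propyl member it is 34.1 kcal/mol; the gap is 3.0 kcal/mol, and the lower barrier is the 4-fluorophenyl member's.

At B3LYP-D3(BJ)/def2-SVP the barrier is 30.0 kcal/mol for the 4-fluorophenyl member and 33.5 kcal/mol for the propyl member: the two lie 3.5 kcal/mol apart, and the 4-fluorophenyl member has the lower barrier.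

Going from B3LYP/def2-SVP to B3LYP-D3(BJ)/def2-SVP, the barrier of the 4-fluorophenyl member moves by -1.1 kcal/mol, that of the propyl member by -0.6 kcal/mol: the gap (the propyl member's barrier less the 4-fluorophenyl member's) goes from +3.0 kcal/mol to +3.5 kcal/mol and so moves by 0.5 kcal/mol.

Across 196 counted pairs of 106 reactions in this class, by size, the median move is 0.7 kcal/mol for a barrier and 0.2 kcal/mol for a gap, and eight gaps of ten move by 0.4 kcal/mol or less; where the gap is called at B3LYP/def2-SVP, in 147 pairs, the order holds at B3LYP-D3(BJ)/def2-SVP in 144, turns in none and is too close to call in 3; this pair is among those counted.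

As for a further pair of this class, carry the gap over from B3LYP/def2-SVP to B3LYP-D3(BJ)/def2-SVP unchanged and allow 0.4 kcal/mol, which covers eight cases of ten; the barriers themselves move at least twice as far: 0.7 kcal/mol in the median against 0.2 kcal/mol; these numbers leave aside how near either level comes to the truth.

The gap of this pair moves by 0.5 kcal/mol, which lies beyond the 0.4 kcal/mol that covers eight cases of ten; and the order stands: the lower barrier is the 4-fluorophenyl member's at B3LYP/def2-SVP and at B3LYP-D3(BJ)/def2-SVP.

How often such an estimate holds was counted on some computed cases of the class; for further cases it may hold less often.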